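Bonds to make and break, labels as in `C[C:2]#[C:9]C.C[B:5](C)[Br:6]>>C/[C:2](=[C:9](\C)[Br:6])[B:5](C)C`: C2-B5 and C9-Br6 form, B5-Br6 breaks. As drawn, from left to right, this step is a haloboration of an alkyne, boron and the halogen adding to one side over four centres. Reading the molecules: `C[C:2]#[C:9]C` is a symmetric four-carbon alkyne, with C2 and C9 as its triple-bonded carbons and one methyl group on each. The other molecule, `C[B:5](C)[Br:6]`, is bromodimethylborane: B5 carries two methyl groups and Br6, three substituents, no formal charge anywhere. On the product side, `C[B:5](C)/[C:2](C)=[C:9](/C)[Br:6]` is a neutral alkene, and C2-C9 is its double bond, drawn triple in the alkyne. C2 bears a methyl group and the dimethylboryl group through B5; C9 bears a methyl group and Br6. As drawn, the methyl groups on C2 and C9 share one side of that double bond, with B5 and Br6 on the other. The level is B3LYP-D3(BJ)/def2-SVP throughout, and the kind of energy is electronic; nothing was optimised in a solvent model: the gas-phase geometries are kept, and the energy in such a model is computed on them as they are; the zero of every barrier is the separated molecules. This step has a barrier of 9.4 kcal/mol in the gas phase and one of 7.5 kcal/mol in a conductor-like polarizable continuum model of acetonitrile: a change of -1.9 kcal/mol. Among the steps counted for the class, 56 in all, the shifts centre on a median of -3.3 kcal/mol, with eight of ten inside -5.6 kcal/mol to -1.0 kcal/mol; this step belongs to those counted and lies within that span. If a further step of this class is in question, take 3.3 kcal/mol off its barrier in the gas phase to estimate the one in the conductor-like model of acetonitrile; the margin that goes with the estimate is 2.3 kcal/mol, the span's greatest distance from the median; the margin takes up the spread of the shift: how near a continuum model comes to a real solvent is another matter; at 2.3 kcal/mol the margin is over half of the median's 3.3 kcal/mol: the rule says which way the barrier shifts rather than how far. Carried out on this step, the rule gives 9.4 kcal/mol less 3.3 kcal/mol, that is 6.1 kcal/mol; in the conductor-like model of acetonitrile the calculation finds 7.5 kcal/mol, so that 1.4 kcal/mol lies between the two, inside the margin; without the 3.3 kcal/mol of the rule the gap is 1.9 kcal/mol.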